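`C[C:1]#[N+:4][CH2-:9].C[C:3](CC#N)=[CH2:7]>>C[C:1]1=[N:4][CH2:9][C@@:3](C)(CC#N)[CH2:7]1`

`C[C:1]#[N+:4][CH2-:9].C[C:3](Oc1ccccc1)=[CH2:7]>>C[C:1]1=[N:4][CH2:9][C@:3](C)(Oc2ccccc2)[CH2:7]1`

The two reactions drawn here belong to one class: read from left to right, each is a 1,3-dipolar cycloaddition of a nitrile ylide to an alkene.

One group separates the two structures: the cyanomethyl member has a cyanomethyl group on C3 where the phenoxy member has a phenoxy group. The ylide is the same in both reactions: C1 bears a methyl group and a triple bond to N4, N4 carries the positive formal charge, and C9, a methylene carbon bonded to N4, carries the negative one. In the alkene, C3 is doubly bonded to C7, a terminal methylene carbon, and bears a methyl group beside the group that varies. Two bonds form in each reaction: C1-C7 and C9-C3. No bond breaks as drawn, and C7-C3 drops to a single bond. The varied group sits directly on C3, an atom that gains a bond. In the cyanomethyl member a methylene carbon links C3 to the cyano group; in the phenoxy member an oxygen atom links C3 to the phenyl ring. Each product is a five-membered ring holding one nitrogen atom and one carbon-nitrogen double bond. In that ring, C1 keeps its methyl group and is doubly bonded to N4, C7 and C9 are methylene carbons, and C3 bears the methyl group and the varied group. Each product is drawn as a single stereoisomer at C3.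

A barrier means, for both members, the height above the separated molecules; gaps of 1.0 kcal/mol or less are left uncalled; the numbers compared are barriers at B3LYP-D3(BJ)/def2-SVP in the gas phase; no structure is optimised anew for the other kind of energy: geometries and harmonic frequencies are those of B3LYP-D3(BJ)/def2-SVP; to get the zero-point-corrected energy, the harmonic vibrations' zero-point energy is added to the electronic energy.

In electronic energy the calculation gives 3.2 kcal/mol for the cyanomethyl member and 7.3 kcal/mol for the phenoxy member: the cyanomethyl member has the lower barrier, by 4.1 kcal/mol.

The cyanomethyl member comes to a barrier of 4.2 kcal/mol in the zero-point-corrected energy, the phenoxy member to one of 8.2 kcal/mol; the gap is 4.0 kcal/mol, and the lower barrier is the cyanomethyl member's.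

Between electronic energy and the zero-point-corrected energy the two barriers move by +1.0 kcal/mol (the cyanomethyl member) and +0.9 kcal/mol (the phenoxy member); the gap between the two, counted as the phenoxy member's barrier less the cyanomethyl member's, changes from +4.1 kcal/mol to +4.0 kcal/mol, by 0.1 kcal/mol.

Over 84 counted pairs, made of 96 reactions of this class, the median size of a barrier's move is 1.3 kcal/mol, that of a gap's move 0.1 kcal/mol; 0.3 kcal/mol or less is the move of eight gaps in ten; 57 of the pairs have a gap that is called in electronic energy: in the zero-point-corrected energy the order is kept in 56 of these, turned round in none and too close to call in 1; this pair is one of those counted.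

Should a further pair of this class come up, the estimate of the gap in the zero-point-corrected energy is the gap in electronic energy, to within 0.3 kcal/mol in eight cases of ten; against a gap's 0.1 kcal/mol, a barrier's own median move is 1.3 kcal/mol: twice as much or more; what is counted is what the change of the kind of energy does to a pair's gap, not the error of the harmonic treatment.

The gap of this pair moves by 0.1 kcal/mol, which lies within the 0.3 kcal/mol that covers eight cases of ten; and the order stands: the lower barrier is the cyanomethyl member's in electronic energy and in the zero-point-corrected energy.

How often such an estimate holds was counted on some computed cases of the class; for further cases it may hold less often.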